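`COC(=O)C[c:9]1[n:11][n:8][cH:6][n:7][n:5]1.CO[C:3]#[CH:1]`

On the ring side, C9 carries a methylene group that leads on to a methyl ester, and C6 carries a hydrogen; on the alkyne side, C3 carries a methoxy group and C1 a hydrogen: `COC(=O)C[c:9]1[n:11][n:8][cH:6][n:7][n:5]1.CO[C:3]#[CH:1]>>COC(=O)C[C@@:9]12[N:11]=[N:8][C@@H:6]([N:7]=[N:5]1)[CH:1]=[C:3]2OC`.

The step drawn here, read from left to right, is a Diels-Alder reaction of an azine with an alkyne.

What are the two molecules on the left? The azine `COC(=O)Cc1nncnn1` is a ring of six atoms, four of them nitrogen and two of them carbon, with the ester side chain on one carbon. Each ring carbon has two nitrogen neighbours. The alkyne `C#COC` has a hydrogen at one end of its triple bond and a methoxy group, joined through oxygen, at the other.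

What stands on the right? The product `COC(=O)C[C@]12N=N[C@H](C=C1OC)N=N2` is one bridged molecule that holds every atom of the two partners.

Which bonds are new? C9-C3 forms between the two carbons that bear the side chain and the methoxy group. C6-C1 forms between the two carbons that bear hydrogen.

What is gone? No atom leaves the molecule, and no bonded pair of atoms comes apart. C9-N5, C9-N11, N7-C6 and N8-C6 drop to single bonds. N5-N7 and N11-N8 rise to double bonds. The triple bond C3-C1 is gone, and a double bond joins C3 and C1 in its place.

What do the two ring carbons carry on the right? C9 has four neighbours: C3, N5, N11 and the methylene carbon. C6 has four as well: C1, N7, N8 and its hydrogen. These two carbons are the bridgeheads, linked by three bridges of two atoms each.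

The geometries come from B3LYP-D3(BJ)/def2-SVP and stay the same at both levels; the energies are electronic, in the gas phase; by reaction energy is meant the difference between the separate, relaxed molecules of the two sides.

At M06-2X/def2-TZVP this step's reaction energy is -45.6 kcal/mol; at ωB97M-V/def2-TZVP it is -49.1 kcal/mol; the shift is -3.5 kcal/mol.

Among the 182 steps counted for this class, the shift has its median at -3.1 kcal/mol; -4.0 kcal/mol to -2.2 kcal/mol holds eight of ten; this step, one of those counted, lies inside that span.

Given a further step of the class, the estimate of the reaction energy at ωB97M-V/def2-TZVP is the value at M06-2X/def2-TZVP less 3.1 kcal/mol, with a margin of 0.9 kcal/mol (how far that span reaches from its median); such a margin covers the move from one level to the other and says nothing of the error left at the second.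

On this step: -45.6 kcal/mol less 3.1 kcal/mol gives -48.7 kcal/mol; at ωB97M-V/def2-TZVP the calculation gives -49.1 kcal/mol; the two values lie 0.4 kcal/mol apart, inside the margin; without the median shift the two values lie 3.5 kcal/mol apart.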